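In `COC(=O)[C:4](C#N)=[N+:3]=[N-:9]` the carbon C4 carries a methyl ester group and a cyano group and is doubly bonded to N3, which bears a formal positive charge; the terminal nitrogen N9 bears the formal negative charge. Its partner `Cl[C:1]#[CH:2]` is an alkyne with a chlorine atom on C1 and a hydrogen atom on C2. The product `COC(=O)[C@:4]1(C#N)[N:3]=[N:9][CH:2]=[C:1]1Cl` shows where the two molecules join. C4-C1 forms and N9-C2 forms, so the carbon with the chlorine atom ends up next to the carbon with the ester and cyano groups. As drawn, C4-N3 drops to a single bond, and the triple bond between the alkyne carbons is left as a double bond inside the new ring of the product. At the saddle point the reacting atoms form a ring of five atoms, with the ester carbonyl group in the s-trans arrangement relative to the reacting C4-N3 double bond. The saddle point and the minima on both sides were optimised at B3LYP-D3(BJ)/def2-SVP; every other level enters as a single point on these structures. How high is the barrier at the geometry's own level, and how does the number differ at each of the other levels? A convention comes before the energies: unless something else is named, an energy here is an electronic energy at B3LYP-D3(BJ)/def2-SVP in the gas phase, and a barrier is counted from the separated molecules. For the approach of the two molecules the calculation finds a barrier in electronic energy above the separated molecules at B3LYP-D3(BJ)/def2-SVP in the gas phase that comes to 17.5 kcal/mol. The ring closure comes with a -42.8 kcal/mol reaction energy in electronic energy between the separate, relaxed molecules of the two sides at B3LYP-D3(BJ)/def2-SVP in the gas phase. The levels that share a name with this one are taken next. The single points yield a barrier in electronic energy above the separated molecules at B3LYP-D3(BJ)/6-31G(d)//B3LYP-D3(BJ)/def2-SVP in the gas phase that comes to 15.7 kcal/mol. Against the geometry's own level, going from B3LYP-D3(BJ)/def2-SVP to B3LYP-D3(BJ)/6-31G(d)//B3LYP-D3(BJ)/def2-SVP, in electronic energy in the gas phase, lowers the barrier, counted from the separated molecules, by 1.8 kcal/mol. The level whose name lacks the dispersion term has a barrier in electronic energy above the separated molecules at B3LYP/6-31G(d)//B3LYP-D3(BJ)/def2-SVP in the gas phase that comes to 23.4 kcal/mol. Here going from B3LYP-D3(BJ)/def2-SVP to B3LYP/6-31G(d)//B3LYP-D3(BJ)/def2-SVP, in electronic energy in the gas phase, raises the barrier, counted from the separated molecules, by 5.9 kcal/mol. The reaction energies at these two levels are a -47.6 kcal/mol reaction energy in electronic energy between the separate, relaxed molecules of the two sides at B3LYP-D3(BJ)/6-31G(d)//B3LYP-D3(BJ)/def2-SVP in the gas phase and a -40.4 kcal/mol reaction energy in electronic energy between the separate, relaxed molecules of the two sides at B3LYP/6-31G(d)//B3LYP-D3(BJ)/def2-SVP in the gas phase. Two levels with another name in front come next, one basis set at a time. The computed value is a barrier in electronic energy above the separated molecules at PBE0-D3(BJ)/def2-SVP//B3LYP-D3(BJ)/def2-SVP in the gas phase that comes to 17.5 kcal/mol. In this case going from B3LYP-D3(BJ)/def2-SVP to PBE0-D3(BJ)/def2-SVP//B3LYP-D3(BJ)/def2-SVP, in electronic energy in the gas phase, moves the barrier, counted from the separated molecules, by 0.0 kcal/mol, which counts as about the same. The same structures give a barrier in electronic energy above the separated molecules at PBE0-D3(BJ)/def2-TZVP//B3LYP-D3(BJ)/def2-SVP in the gas phase that comes to 20.3 kcal/mol. For this level going from B3LYP-D3(BJ)/def2-SVP to PBE0-D3(BJ)/def2-TZVP//B3LYP-D3(BJ)/def2-SVP, in electronic energy in the gas phase, raises the barrier, counted from the separated molecules, by 2.8 kcal/mol. The remaining level assigns a barrier in electronic energy above the separated molecules at ωB97X-D/def2-TZVP//B3LYP-D3(BJ)/def2-SVP in the gas phase that comes to 26.5 kcal/mol. As for its shift, going from B3LYP-D3(BJ)/def2-SVP to ωB97X-D/def2-TZVP//B3LYP-D3(BJ)/def2-SVP, in electronic energy in the gas phase, raises the barrier, counted from the separated molecules, by 9.0 kcal/mol.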